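`c1cc([C:4]2=[CH:7][C@@H:8]3O[C@H:3]2[CH:2]=[CH:1]3)co1`

Notes for later on this step. Start from the drawing. C4 carries a furan ring, bound through one of its ring carbons, and holds no hydrogen. Its double-bond partner C7 carries just a hydrogen. C3 and C8 are the two bridgeheads: each holds one hydrogen and each is bonded to the bridging oxygen. C3 is bonded to C4, and C8 is bonded to C7. On the other side of the bicycle, C2 and C1 link the bridgeheads through the second double bond, with one hydrogen on each.

The whole step as drawn: `c1cc([C:4]2=[CH:7][C@@H:8]3O[C@H:3]2[CH:2]=[CH:1]3)co1>>o1[cH:3][cH:2][cH:1][cH:8]1.c1cc([C:4]#[CH:7])co1`

The step drawn here, read from left to right, is a retro-Diels-Alder loss of an alkyne from a 7-oxanorbornadiene to a furan.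

Reading across the arrow, C3-C4 and C8-C7 are the two bonds that break. C3-C2 and C1-C8 gain double-bond character, C2-C1 drops to a single bond, and C7-C4 rises to a triple bond. The oxygen stays bonded to C3 and C8 on both sides, so C3, C2, C1, C8 and the oxygen make up the ring of plain furan. C4 and C7 leave as the alkyne. The furan ring on C4 stands unchanged on both sides of the arrow, and no bond to hydrogen is touched.

The forecaster reasoned from these structures alone. The forecaster pictured C3-C4 and C8-C7 lengthening in concert through one cyclic transition state. It concluded that no intermediate would lie on the path. The forecaster argued that the furan ring on C4 could stabilise partial radical or polar character at that carbon, so C3-C4 should stretch ahead of C8-C7. It reasoned that the new furan would repay a large part of the cost of the two broken bonds. It expected the barrier to lie near the lower end for pericyclic fragmentations. The forecaster judged that bond breaking and the regained furan character should balance, and it expected a transition state midway between the two ends.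

Now the path itself. The things to watch are the two breaking bonds and the energy that goes with them. Barriers are counted from the minimum at the reactant end of the path; unless something else is named they are given in electronic energy, in the gas phase, at B3LYP-D3(BJ)/def2-SVP. Bond orders are Wiberg bond orders in the IAO basis.

A first look at the molecule on the way up: at 23% of the stretch of the path in which the bonds change the electronic energy at B3LYP-D3(BJ)/def2-SVP in the gas phase is 22.2 kcal/mol above the minimum at the reactant end of the path, with C3-C4 at 1.96 Å (bond order 0.69), C8-C7 at 1.72 Å (0.84).

How high does the climb go? The calculation finds a 35.7 kcal/mol barrier in electronic energy above the minimum at the reactant end of the path at B3LYP-D3(BJ)/def2-SVP in the gas phase. Beside it stands a 41.2 kcal/mol barrier in electronic energy above the minimum at the reactant end of the path at ωB97M-V/def2-TZVP//B3LYP-D3(BJ)/def2-SVP in the gas phase. On the height of the climb, the blind forecast of 31.0 kcal/mol for the barrier in electronic energy above the minimum at the reactant end of the path at B3LYP-D3(BJ)/def2-SVP in the gas phase was 4.7 kcal/mol too low.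

Where on the path does the top lie? The transition state lies at 53% of the stretch of the path in which the bonds change. As for its position, the blind forecast that the transition state would be central holds: judged by how far the bond changes have come, the transition state is central.

Do the two bonds change together or one after the other, and in how many stages? The forecast that the path would run in one stage holds: along the path the bonds change in one stage. For the sequence, the forecast that C3-C4 would change before C8-C7 along the path has the numbers leaning in its favour: they put C3-C4 ahead, though not by enough on every measure for a firm call.

Back to the molecule at the top, where the two breaking bonds can be read once more. At 53% of the stretch of the path in which the bonds change the electronic energy at B3LYP-D3(BJ)/def2-SVP in the gas phase is 35.7 kcal/mol above the minimum at the reactant end of the path, with C3-C4 at 2.28 Å (bond order 0.33), C8-C7 at 2.03 Å (0.46).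

Looking onward, at 53% of that stretch the path is not yet at its end: the energy there lies 28.9 kcal/mol above the minimum at the product end of the path. For the whole step the calculation gives a reaction energy of 6.8 kcal/mol in electronic energy between the minima at the two ends of the path at B3LYP-D3(BJ)/def2-SVP in the gas phase.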